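Which bonds change in `C[SiH:6](C)[O:8]/[C:4](C(F)(F)F)=[CH:7]\[C:9](C(F)F)=[O:1]>>C[SiH:6](C)[O:1]/[C:9](C(F)F)=[CH:7]\[C:4](C(F)(F)F)=[O:8]`?

O1-Si6 has to be made and O8-Si6 has to be broken. As drawn, from left to right, this step is a 1,5-shift of a silyl group between the two oxygens of a silyl enol ether of a 1,3-dicarbonyl compound.

Start with the reactant. Its silicon, Si6, carries two methyl groups and one hydrogen, and its fourth bond goes to O8. O8 is the enol oxygen: it is singly bonded to C4, and C4 is doubly bonded to C7. C4 also bears a trifluoromethyl group. C7 bears one hydrogen and is singly bonded to C9. C9 is the carbonyl carbon: it bears a difluoromethyl group and is doubly bonded to O1. As drawn, O8 and C9 stand on the same side of the C7-C4 double bond. The five atoms O8, C4, C7, C9 and O1 form an open chain with an oxygen at each end, and Si6 is bonded to one of those ends.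

Four further bonds change order along that chain. C4-O8 rises to a double bond. C7-C4 drops to a single bond. C9-C7 rises to a double bond. O1-C9 drops to a single bond. The methyl groups and the hydrogen on Si6, the hydrogen on C7 and the two fluorinated groups keep their bonds.

The product `C[SiH:6](C)[O:1]/[C:9](=[CH:7]\[C:4](=[O:8])C(F)(F)F)C(F)F` has the new O1-Si6 bond, which makes O1 the enol oxygen, and the new C9-C7 double bond, with the difluoromethyl group on C9. C4 now bears the trifluoromethyl group and a carbonyl oxygen, O8.

Gas phase, electronic energies, barriers from the reactant at its lowest located minimum; the geometries come from B3LYP-D3(BJ)/def2-SVP. +0.7 kcal/mol: by so much this step's barrier moves from B3LYP-D3(BJ)/def2-SVP, 11.0 kcal/mol, to ωB97M-V/def2-TZVP, 11.7 kcal/mol. Its class, 49 steps computed alike, has a median of +0.1 kcal/mol for that change, with eight of ten from -0.5 kcal/mol to +0.5 kcal/mol: this step lies over the upper end of that span. A small median move, +0.1 kcal/mol: on a next step of this class computed alike allow for 0.6 kcal/mol around the barrier at B3LYP-D3(BJ)/def2-SVP with the median added: so near the sum came to the barrier at ωB97M-V/def2-TZVP in eight of ten or more of these steps. For this step too the sum came within the allowance: 11.1 kcal/mol, 0.6 kcal/mol from its barrier at ωB97M-V/def2-TZVP.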